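Note to self on the nitrile insertion `C[C:6]#[N:7].C=[C:8](C)[NH:2]O>>C=[C:8](C)/[N:7]=[C:6](/C)[NH:2]O`. What the forecaster could see: the two reactants `C[C:6]#[N:7]` and `C=[C:8](C)[NH:2]O`, the product `C=[C:8](C)/[N:7]=[C:6](/C)[NH:2]O`, and the list of bonds that change. What it could not see: any length, bond order or energy from the calculation.

Reading the drawings myself. In the reactants N2 carries the hydroxy group and is bonded to C8, the substituted carbon of the propenyl group. In the product N2 is bonded to C6 and C8 is bonded to N7. N2-C6 forms, C8-N7 forms, N2-C8 breaks. The triple bond C6-N7 drops to a double bond. The reacting atoms N2, C6, N7 and C8 make a ring of four atoms at the transition state.

Now the forecaster's reasoning, kept short. The forecaster reasoned that a four-centre arrangement would be costly. It reasoned that the nitrile would have to bend away from linearity. The forecaster thought that the bond from N2 to the vinyl carbon would be hard to cleave, since enamine conjugation should reinforce it. The forecaster argued that nothing was there to stabilise charge separation, neither a catalyst nor a polar medium. It thought that the hydroxy group would take some nucleophilicity from N2. The forecaster assumed that the vinyl carbon could use its pi system to bridge the two nitrogens, which it thought would help a little. The methyl group on the nitrile was expected to give no activation. The forecaster concluded that the barrier should be high.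

For the geometry, the forecaster pictured C8 caught between the two nitrogens. It expected the breaking bond to be clearly stretched. It expected the forming contact to N7 to be somewhat longer, because the ring should keep N7 from approaching easily. The forecaster judged that both bonds to C8 would be partial and of similar extent, so it expected a central transition state.

The RGD1 data set gives the saddle point and the energies: electronic energies at B3LYP-D3/TZVP in the gas phase, each side as the set optimised it, each molecule on its own. Ours, on the set's geometries, are the bond orders (Wiberg, IAO basis) and the IAO charges, at B3LYP-D3(BJ)/def2-SVP. The set assigned the saddle point to this reaction with a trained classifier, and it reports no path followed from it at a DFT level.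

Geometry comes before the energies in these notes. The optimised saddle point has a C8-N7 distance of 1.97 Å at the transition state. For that contact, the forecast of 1.95 Å for C8-N7 came out 0.02 Å too short, which counts as a hit. The breaking bond comes next, with an N2-C8 distance of 1.59 Å. Here the forecast of 1.85 Å for N2-C8 came out 0.26 Å too long. The third ring bond shows an N2-C6 distance of 1.54 Å, and a bond order of 0.79 for N2-C6 goes with it.

How far has each bond come? In bond-order terms, N2-C6 has made 68% of its change in bond order, and N2-C8 has made 29% of its change in bond order. Also worth writing down: at the transition state, N2-C6 is further along than N2-C8. For the other new bond, C8-N7 has made 38% of its change in bond order at the transition state. Across all of them, the three forming and breaking bonds have made 45% of their change in bond order on average. On the look of the transition state: the blind forecast that the transition state would be central holds: the saddle point is central.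

Then the energies. The calculation finds a -7.2 kcal/mol reaction energy. The way back has a 71.7 kcal/mol reverse barrier above the product. The forward direction has a 64.4 kcal/mol barrier above the separate reactants. The blind forecast of 68.0 kcal/mol for the barrier came out 3.6 kcal/mol too high.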